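`CC(C)[C:6]1=[CH:1][C:3](C)(C)[S:8][CH:5]=[CH:9]1`

One bond has to break, S8-C3, and no new bond between separate atoms has to form; the reaction as drawn is `CC(C)[C:6]1=[CH:1][C:3](C)(C)[S:8][CH:5]=[CH:9]1>>CC(C)/[C:6]([CH:1]=[C:3](C)C)=[CH:9]/[CH:5]=[S:8]`. As drawn, from left to right, this step is a six-electron ring opening of a 2H-thiopyran, in which the bond from sulfur to the saturated ring carbon breaks, to an open-chain thiocarbonyl compound with a cis middle double bond. The left side is a single ring of five carbons and one sulfur. S8 is joined to C3 and C5, C5 is double-bonded to C9, C9 is joined to C6, C6 is double-bonded to C1, and C1 is joined to C3. C3 carries two methyl groups, C6 carries an isopropyl group, and C1, C5 and C9 each carry one hydrogen. The right side is an open chain with S8 at one end and C3 at the other, and the isopropyl group stands on C6 as a branch. S8 has C5 as its one neighbour. S8-C5 rises to a double bond, and this is the thiocarbonyl group. C9-C5 drops to a single bond. C6-C9 rises to a double bond, and C1-C6 drops to a single bond. C3-C1 rises to a double bond, and C3 has the two methyl groups and C1 as its neighbours. The reactant has two double bonds, and the product has three. A reaction energy is the difference between the reactant and the product, each at its lowest located minimum; one set of geometries, optimised at B3LYP-D3(BJ)/def2-SVP, serves both levels; all energies are electronic energies in the gas phase. This step's reaction energy is 13.5 kcal/mol at B3LYP-D3(BJ)/def2-SVP and 17.6 kcal/mol at ωB97M-V/def2-TZVP: the reaction energy shifts by +4.1 kcal/mol. In this class, with 290 steps counted, shifts run from +3.8 kcal/mol to +7.0 kcal/mol in eight cases of ten, with a median of +5.6 kcal/mol; this step is among those counted and lies inside that span. Given a further step of the class, the estimate of the reaction energy at ωB97M-V/def2-TZVP is the value at B3LYP-D3(BJ)/def2-SVP plus 5.6 kcal/mol, give or take 1.8 kcal/mol, as far as that span reaches from the median; it is the shift's spread that the margin measures: how near either level comes to the true value is another matter. Applied to this step, the rule turns 13.5 kcal/mol into 19.1 kcal/mol (plus 5.6 kcal/mol), against 17.6 kcal/mol at ωB97M-V/def2-TZVP; the difference, 1.5 kcal/mol, is inside the margin.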